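Here are the bonds to sort out, those to be made and those to be broken, in `C[C@:3]12C[C@H](C(F)(F)F)[C@H:1]([N:5]=[N:8]1)[N:6]=[N:9]2>>C[C:3]1=[N:8][N:5]=[CH:1][C@@H](C(F)(F)F)C1.[N:6]#[N:9]`. Two have to break, C3-N9 and N6-C1, and you will find no bond made between atoms that start apart. How is the starting molecule, `C[C@:3]12C[C@H](C(F)(F)F)[C@H:1]([N:5]=[N:8]1)[N:6]=[N:9]2`, built? Read it slowly with me. C1 and C3 are bridgeheads, and three bridges of two atoms each run between them. One bridge is N5-N8, drawn with a double bond. The next is N9-N6, also drawn with a double bond. The third is all carbon: a methylene group on C3, and on C1 a carbon that carries the trifluoromethyl group. C3 also bears a methyl group and C1 a hydrogen. Any two bridges make a six-membered ring with the bridgeheads.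

What comes away? Break C3-N9 and N6-C1 and the whole bridge of N6 and N9 is free, as `[N:6]#[N:9]`, a molecule of dinitrogen. At that bridge, N9-N6 rises to a triple bond. What remains? C3 and C1 each now lack a bond, and you can settle that through the other nitrogen bridge. C3-N8 rises to a double bond, C1-N5 rises to a double bond, and N5-N8 drops to a single bond. Check the valences with me: C3 trades its bond to N9 for a second bond to N8, C1 trades its bond to N6 for a second bond to N5, and each of N5 and N8 keeps three bonds. The product is `C[C:3]1=[N:8][N:5]=[CH:1][C@@H](C(F)(F)F)C1`, a six-membered ring of C3, N8, N5, C1 and the two carbons of the all-carbon bridge. The methyl group stays on C3, and the carbon with the trifluoromethyl group keeps its four neighbours. How high is the pass that the molecule has to cross on the way there?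

Energies are electronic, at B3LYP-D3(BJ)/def2-SVP; the barrier is counted from the minimum at the reactant end of the path; each number in a solvent rests on single points at the gas-phase geometries and is set against the gas phase; 0.5 kcal/mol or less counts as about the same. The calculation finds a barrier of 9.3 kcal/mol in the gas phase. In kcal/mol, acetonitrile moves the barrier 0.0 in the conductor-like model and up 0.5 in SMD, toluene up 0.1 and up 0.3: none by more than 0.5, so all four count as about the same as in the gas phase. Charges are IAO charges. The labelled atoms are, as drawn, the bridgeheads C1 and C3 and the nitrogens N5, N6, N8 and N9, where C3-N9 and N6-C1 break, C3-N8 and C1-N5 rise to double bonds, N5-N8 drops to a single bond and N9-N6 rises to a triple bond. At the transition state the labelled atoms bear about as much charge, signs aside, as at the reactant end of the path: within 0.10 e. In every 100 of the 8,461 steps computed alike whose labelled atoms bear about as much charge, signs aside, at the transition state, within 0.10 e, acetonitrile in the conductor-like model lowers the barrier in 54, raises it in 13 and leaves it about the same in 33: this step belongs to the 33 with about the same barrier; in SMD acetonitrile leaves this step's barrier about the same.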